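Let us start with what the forecaster could see and what it could not. It had the drawn structures, the bonds that change, and the question; it had no number from any calculation. On the board we have `C=[CH:5][NH:3][CH2:6][NH:4]C(N)N`, which goes to `C=[CH:5][NH:4]C(N)N` and `[NH:3]=[CH2:6]`. Reading the labels: C5 is the inner vinyl carbon, bonded to N3; N3 is bonded to the methylene carbon C6; C6 is bonded to N4, and N4 carries the diaminomethyl group. One bond forms, N4-C5. Two bonds break, N3-C5 and C6-N4. The fragment that leaves keeps N3 and C6, drawn with a double bond between them in the product. The reacting atoms C5, N3, C6 and N4 make a ring of four atoms at the transition state.

Now the reasoning from the structures alone. The forecaster reasoned that a four-centre arrangement would be geometrically awkward, since N4 would have to bridge C6 and C5 at once. It reasoned that the new double bond in the leaving fragment could not develop until N3 had let go of C5. From this the forecaster expected a barrier above that of an ordinary six-centre pericyclic step. The forecaster thought the substituents would help somewhat: the lone pair on N3 was thought to be shared with the vinyl group, which the forecaster mistakenly took to weaken N3-C5, though such sharing in fact strengthens that bond. The forecaster pictured N4 as a good nucleophile toward C5, and it thought N4 would be a reasonable leaving group from C6. On the energy balance, the forecaster judged that the step should be close to thermoneutral, so it expected the transition state to lie near the middle of the path. For the two breaking bonds, the forecaster expected C6-N4 to be the more stretched at the transition state and N3-C5 somewhat less so, since it thought the enamine bond would be the last to yield.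

We turn to the optimised saddle point, and we take the geometry before any energy. The enamine bond starts with N3-C5 measuring 1.38 Å at the reactant end of the path, and at the top of the path we find N3-C5 measuring 1.91 Å at the transition state. The forecast of 1.95 Å for N3-C5 came out 0.04 Å too long, which counts as a hit. The other breaking bond sets out with C6-N4 measuring 1.45 Å at the reactant end of the path, and the saddle point has C6-N4 measuring 1.56 Å at the transition state. On that distance, the forecast of 2.08 Å for C6-N4 came out 0.52 Å too long. The forming bond comes next: the structure shows N4-C5 measuring 1.56 Å, on its way to N4-C5 measuring 1.38 Å at the product end of the path. The mode that carries the system over the top has a single imaginary frequency of 390i cm-1, and N3-C5 makes up 85% of the stretching of the three forming and breaking bonds in the imaginary mode.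

How far has each bond come? A word on terms before we go on: by bond order is meant the Wiberg bond order in the IAO basis, by charge the IAO charge, at B3LYP-D3(BJ)/def2-SVP. For the new bond, N4-C5 has covered 71% of the way to its product bond order at the transition state. For the enamine bond, N3-C5 has covered 58% of the way to its product bond order, and for the bond at the methylene carbon, C6-N4 has covered 19% of the way to its product bond order. Across the set, on average the three forming and breaking bonds stand at 49% of their change in bond order. Where the saddle point sits on the path is then the question, and the blind forecast that the transition state would be central holds: this is a central transition state.

What remains is the height of the climb. Our convention for energies: unless something else is named, an energy here is an electronic energy at ωB97M-V/def2-TZVP on geometries from B3LYP-D3(BJ)/def2-SVP in the gas phase, and a barrier is counted from the minimum at the reactant end of the path. The two ends of the path are separated by a reaction energy of 13.2 kcal/mol in electronic energy between the minima at the two ends of the path at ωB97M-V/def2-TZVP//B3LYP-D3(BJ)/def2-SVP in the gas phase. At this level, the step is more uphill than the forecaster's guess of close to thermoneutral. For the four-membered saddle point itself the calculation gives a barrier of 75.5 kcal/mol in electronic energy above the minimum at the reactant end of the path at ωB97M-V/def2-TZVP//B3LYP-D3(BJ)/def2-SVP in the gas phase. The blind forecast of 47.0 kcal/mol for the barrier in electronic energy above the minimum at the reactant end of the path at ωB97M-V/def2-TZVP//B3LYP-D3(BJ)/def2-SVP in the gas phase came out 28.5 kcal/mol too low.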